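Three atoms react in `C[SiH:9](C)[C:7](c1cc(F)cc(F)c1)=[O:8]`, and the groups on them can be read off the drawing. The carbonyl carbon C7 carries a phenyl ring with two fluorine atoms, each meta to the ring carbon bonded to C7, and its third neighbour besides that ring and O8 is silicon, Si9. Si9 bears two methyl groups and one hydrogen atom in addition to C7. O8 is doubly bonded to C7 and carries no other group. The reaction as drawn is `C[SiH:9](C)[C:7](c1cc(F)cc(F)c1)=[O:8]>>C[SiH:9](C)[O:8][C:7]c1cc(F)cc(F)c1`. As drawn, from left to right, this step is a 1,2-shift of silicon from carbon to oxygen in an acylsilane. The Si9-C7 bond breaks and the Si9-O8 bond forms, and C7-O8 drops to a single bond. In `C[SiH:9](C)[O:8][C:7]c1cc(F)cc(F)c1` the new link is the one from silicon to oxygen, which makes O8 a bridge between Si9 and C7. C7 now bears two groups, the siloxy oxygen O8 and the difluorophenyl ring, and is drawn as a carbene centre with no hydrogen on it. Both barriers are electronic energies in the gas phase, counted from the reactant at its lowest located minimum, on geometries from B3LYP-D3(BJ)/def2-SVP. At B3LYP-D3(BJ)/def2-SVP this step's barrier is 36.8 kcal/mol, at ωB97M-V/def2-TZVP 29.9 kcal/mol: a move by -6.9 kcal/mol. Of its class 87 steps are computed alike: for them that move has a median of -7.0 kcal/mol, and eight of ten lie between -7.7 kcal/mol and -6.7 kcal/mol: this step lies inside that span. What carries over to a next step computed alike is the barrier at B3LYP-D3(BJ)/def2-SVP plus the class's median, with an allowance of 0.7 kcal/mol, as an estimate of the barrier at ωB97M-V/def2-TZVP: of the steps counted, eight of ten or more bear that out. Taken as it is, this step's barrier at B3LYP-D3(BJ)/def2-SVP misses the one at ωB97M-V/def2-TZVP by 6.9 kcal/mol; once the median is added the distance is 0.1 kcal/mol (the sum: 29.8 kcal/mol): within the allowance. This step is not among the 87 steps counted.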